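Two bonds have to be made in `N#CC[N:6]=[N+:4]=[N-:5].C[C:1]#[C:8]c1ccccc1F>>C[c:1]1[n:5][n:4][n:6](CC#N)[c:8]1-c1ccccc1F`, N6-C8 and N5-C1, and the drawing has none that breaks: C8 stays bonded to C1, and N5 stays bonded to N4. The azide `N#CC[N:6]=[N+:4]=[N-:5]` is a chain of three nitrogens: N6 carries the cyanomethyl group, N4 stands in the middle with a formal positive charge, and N5 is the terminal atom with a formal negative charge. The alkyne `C[C:1]#[C:8]c1ccccc1F` has a triple bond between C1 and C8, with a methyl group on C1 and a fluorophenyl group on C8. The two carbons of the triple bond differ in their substituents, and the two outer nitrogens differ as well: N6 is substituted and N5 is not. As drawn, from left to right, this step is a 1,3-dipolar cycloaddition of an azide to an alkyne. The product `C[c:1]1[n:5][n:4][n:6](CC#N)[c:8]1-c1ccccc1F` holds a five-membered ring of three nitrogens and two carbons. In that ring N4 sits between N5 and N6, C1 is bonded to N5 and C8 to N6, so the two ends of the azide are tied to the two ends of the alkyne. N4 has no bond to carbon in the product. The methyl group stays on C1, the fluorophenyl group on C8 and the cyanomethyl group on N6. The cyano group sits on the carbon attached to N6, one atom away from the ring, and the fluorine stays on its phenyl ring.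

Energies and bond orders come next. The setting, unless another is named: electronic energy, B3LYP-D3(BJ)/def2-SVP, the gas phase, with a barrier measured from the complex of the two partners. Here, by bond order is meant the Wiberg bond order in the IAO basis, by charge the IAO charge. Attention goes to the four atoms N6, C8, N5 and C1: at 2% of the stretch of the path in which the bonds change, the electronic energy at B3LYP-D3(BJ)/def2-SVP in the gas phase is 15.2 kcal/mol above the complex of the two partners, with N6-C8 at 2.49 Å (bond order 0.06), N5-C1 at 2.47 Å (0.08). Where does the transition state lie? 28% of the stretch of the path in which the bonds change lies before the transition state. How high is it? For the climb the calculation gives a 21.6 kcal/mol barrier in electronic energy above the complex of the two partners at B3LYP-D3(BJ)/def2-SVP in the gas phase. The same saddle point carries a 25.3 kcal/mol barrier in electronic energy above the complex of the two partners at ωB97M-V/def2-TZVP//B3LYP-D3(BJ)/def2-SVP in the gas phase. How far have the two forming bonds come at the transition state? At the transition state the two forming bonds stand, on average, at 22% of their change in bond order; under 40% counts as early and over 60% as late, so it is early; the per cent of the stretch measures something else, the place on the way. The path has a single stage. Attention returns to N6-C8 and N5-C1: at 96% of the stretch of the path in which the bonds change, the electronic energy at B3LYP-D3(BJ)/def2-SVP in the gas phase is 44.6 kcal/mol below the complex of the two partners, with N6-C8 at 1.47 Å (bond order 1.11), N5-C1 at 1.40 Å (1.24). At 96% of that stretch the path is not yet at its end: the energy there lies 19.3 kcal/mol above the minimum at the product end of the path. The step carries a reaction energy of -63.9 kcal/mol in electronic energy between the minima at the two ends of the path at B3LYP-D3(BJ)/def2-SVP in the gas phase.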